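`C=C/[CH:9]=[CH:8]\[CH:6]=[CH:3]/[CH2:2]C(F)F>>C=C[CH2:9]/[CH:8]=[CH:6]\[CH:3]=[CH:2]\C(F)F`

`C=C/[CH:9]=[CH:8]\[CH:6]=[CH:3]/[CH2:2]c1ccoc1>>C=C[CH2:9]/[CH:8]=[CH:6]\[CH:3]=[CH:2]\c1ccoc1`

Read from left to right, both reactions drawn here are of one class: each is a [1,5]-sigmatropic hydrogen shift.

The reacting chain is the same in both reactions. Each reactant is an open-chain triene: a vinyl group on C9, a double bond between C8 and C9, the single bond C6-C8, a double bond between C3 and C6, and then the methylene carbon C2, which carries H2, a second hydrogen and one further group. In the difluoromethyl member and in the 3-furyl member alike, H2-C9 forms and H2-C2 breaks, as H2 passes along the chain from C2 to C9. In the same step C2-C3 rises to a double bond, C6-C8 rises to a double bond, C3-C6 drops to a single bond and C8-C9 drops to a single bond. The one group that is changed is bound to C2, the carbon that gives up H2. In the difluoromethyl member it is a carbon bearing two fluorines and a hydrogen; in the 3-furyl member it is a five-membered ring of four carbons and one oxygen, joined to C2 through a ring carbon with no bond to the oxygen. Each product has C9 as a methylene carbon on the vinyl group, then double bonds between C6 and C8 and between C2 and C3, with the changed group on C2, now a carbon with one hydrogen.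

One set of geometries, from the gas phase, serves both media; every barrier below is an electronic energy at B3LYP-D3(BJ)/def2-SVP; a gap is called only where it is larger than 1.0 kcal/mol; either member's barrier starts from the reactant at its lowest located minimum. In the gas phase one finds a barrier of 40.3 kcal/mol for the difluoromethyl member and of 36.4 kcal/mol for the 3-furyl member: the 3-furyl member has the lower barrier, by 3.9 kcal/mol. The barriers in a conductor-like polarizable continuum model of toluene are 40.8 kcal/mol for the difluoromethyl member and 36.9 kcal/mol for the 3-furyl member, a gap of 3.9 kcal/mol with the 3-furyl member as the lower. The barriers move by +0.5 kcal/mol for the difluoromethyl member and by +0.5 kcal/mol for the 3-furyl member between the gas phase and the conductor-like model of toluene; the gap, the 3-furyl member's barrier less the difluoromethyl member's, stays at -3.9 kcal/mol: unchanged to the tenth. Across 243 counted pairs of 139 reactions in this class, by size, the median move is 0.3 kcal/mol for a barrier and 0.1 kcal/mol for a gap, and eight gaps of ten move by 0.2 kcal/mol or less; where the gap is called in the gas phase, in 113 pairs, the order holds in the conductor-like model of toluene in 109, turns in none and is too close to call in 4; this pair is among those counted. If a further pair of this class is in question, take the gap in the gas phase as the estimate of the gap in the conductor-like model of toluene, usually to within 0.2 kcal/mol; a barrier by itself moves by 0.3 kcal/mol in the median, at least twice as far as a gap (0.1 kcal/mol); these numbers are on the change of medium alone, not on how true the continuum model is. This pair's gap moves by 0.0 kcal/mol, within the allowance of 0.2 kcal/mol; the pair's order holds: the 3-furyl member has the lower barrier in the gas phase and in the conductor-like model of toluene.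

How often such an estimate holds was counted on some computed cases of the class; for further cases it may hold less often.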